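A: The forecaster could see the structures, the bonds that change, the level and the medium. It could see no number from the calculation, neither an energy nor a length.

B: Then start from what it saw.

A: Here is the reaction as drawn: `O=[N+]([O-])c1ccc(/[C:11]([CH:3]=[CH2:7])=[CH:6]/[CH:4]=[CH:1]\[CH3:10])cc1>>O=[N+]([O-])c1ccc([C:11](=[CH:3]/[CH3:7])/[CH:6]=[CH:4]\[CH:1]=[CH2:10])cc1`

B: What kind of step is that?

A: As drawn, from left to right, this step is a [1,7]-sigmatropic hydrogen shift.

B: Walk me along the chain.

A: C10 is the methyl carbon and C7 is the methylene end. Between them run C1, C4, C6, C11 and C3, and the nitrophenyl group stands on C11. H10 leaves C10 and lands on C7, so H10-C10 breaks and H10-C7 forms. C3-C7, C6-C11 and C1-C4 each drop to a single bond, while C11-C3, C4-C6 and C10-C1 each rise to a double bond.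

B: How would somebody with only that in hand estimate the climb?

A: The forecaster pictured a helical transition state with H10 bridging the two stacked chain ends. It reasoned that this helix would let the hydrogen sit between the ends with ease, and that the five remaining carbons would keep much of their delocalization.

B: Would the aryl group matter?

A: The forecaster expected the group next to the midpoint to lower the barrier only slightly, since it would extend conjugation without taking direct part.

B: And the position of the hydrogen at the top?

A: The forecaster judged the exchange of a methyl hydrogen for a methylene hydrogen to look symmetric, so it expected a central transition state. It also expected the breaking bond to be marginally longer than the forming one, since the methyl carbon should be slightly more reluctant to give up its hydrogen than the methylene carbon would be to accept it.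

B: Now the calculation. One climb, or several?

A: The path has a single stage. What follows is electronic energy at B3LYP-D3(BJ)/def2-TZVP on geometries from B3LYP-D3(BJ)/def2-SVP in the gas phase wherever nothing else is named, with each barrier counted from the reactant at its lowest located minimum.

B: What are the energies of the step?

A: The two sides are separated by a 1.3 kcal/mol reaction energy in electronic energy between the separate, relaxed molecules of the two sides at B3LYP-D3(BJ)/def2-TZVP//B3LYP-D3(BJ)/def2-SVP in the gas phase. The climb itself comes out as a 23.8 kcal/mol barrier in electronic energy above the reactant at its lowest located minimum at B3LYP-D3(BJ)/def2-TZVP//B3LYP-D3(BJ)/def2-SVP in the gas phase. The blind forecast of 22.0 kcal/mol for the barrier in electronic energy above the reactant at its lowest located minimum at B3LYP-D3(BJ)/def2-TZVP//B3LYP-D3(BJ)/def2-SVP in the gas phase lies 1.8 kcal/mol under the calculated value and counts as a hit.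

B: Then the migrating hydrogen. What are its bonds at the two ends of the path?

A: The path runs from H10-C10 measuring 1.11 Å at the reactant end of the path to H10-C7 measuring 1.11 Å at the product end of the path.

B: And at the saddle point?

A: The optimised structure has H10-C7 measuring 1.37 Å at the transition state. The forecast of 1.40 Å for H10-C7 is 0.03 Å longer than the calculated value and counts as a hit. On the other side of the hydrogen it has H10-C10 measuring 1.37 Å. The forecast of 1.43 Å for H10-C10 is 0.06 Å longer than the calculated value and counts as a hit.

B: Side by side?

A: H10-C7 at the transition state, 1.37 Å, and H10-C10, 1.37 Å, are about the same.

B: What happens in the electrons meanwhile?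

A: Charges are IAO charges and bond orders are Wiberg bond orders in the IAO basis, at B3LYP-D3(BJ)/def2-SVP. The migrating hydrogen carries a charge of 0.14 e on H10 at the reactant end of the path and a charge of 0.16 e on H10 at the transition state. The methyl end carries a charge of -0.39 e on C10 at the reactant end of the path and a charge of -0.33 e on C10 at the transition state. The methylene end carries a charge of -0.27 e on C7 at the reactant end of the path and a charge of -0.33 e on C7 at the transition state.

B: And the carbon skeleton at the saddle point?

A: The calculation has C10-C1 with a bond order of 1.37, C4-C6 with a bond order of 1.44 and C11-C3 with a bond order of 1.40. Beside these it has C1-C4 with a bond order of 1.44, C6-C11 with a bond order of 1.36 and C3-C7 with a bond order of 1.38.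

B: How far has the hydrogen transfer come?

A: The computed structure has H10-C7 with a bond order of 0.45 and H10-C10 with a bond order of 0.45. H10-C7 has made 48% of its change in bond order, and H10-C10 has made 52% of its change in bond order. The two forming and breaking bonds have made 50% of their change in bond order on average. The two bonds reach a synchronicity of 0.96 at the transition state.

B: And the place of the transition state on the path?

A: The blind forecast that the transition state would be central holds: the transition state is central.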